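Let us begin with the bonds that have to be broken and made, here on the board: `CO[C:6]1=[C:3](Cl)[C:8](=[O:1])[C:9](=[O:10])[O:2]1>>CO[C:6]([C:3](Cl)=[C:8]=[O:1])=[O:2].[C-:9]#[O+:10]`. The ring on the left has five atoms: O2, C6, C3, C8 and C9. Two of its bonds have to go: O2-C9 breaks and C9-C8 breaks, and C9 leaves with O10 as a separate molecule. We find no bond on the list that forms between atoms that were unconnected. What remains is a reshuffling along the chain that stays behind. O2-C6 rises to a double bond, C8-C3 rises to a double bond, and C3-C6 drops to a single bond. C9-O10 is drawn double on the left and triple on the right. C6 keeps its methoxy group throughout, and C3 keeps its chlorine. The step drawn here, read from left to right, is a loss of carbon monoxide from a furan-2,3-dione to an alpha-oxoketene.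

So how high is the saddle point between these two structures? And when we say "the barrier", which kind of energy do we mean, counted from where, at which level, in which medium? Let us fix that. What follows is electronic energy at ωB97M-V/def2-TZVP on geometries from B3LYP-D3(BJ)/def2-SVP in the gas phase wherever nothing else is named, with each barrier counted from the reactant at its lowest located minimum. On that footing, the step faces a 19.5 kcal/mol barrier in electronic energy above the reactant at its lowest located minimum at ωB97M-V/def2-TZVP//B3LYP-D3(BJ)/def2-SVP in the gas phase.

Now we leave the structures alone and change only the method. What does the same saddle point give then? With the saddle point and the minima on both sides kept as optimised at B3LYP-D3(BJ)/def2-SVP, the barrier in electronic energy above the reactant at its lowest located minimum in the gas phase comes to 20.2 kcal/mol at B3LYP-D3(BJ)/def2-SVP, 19.3 kcal/mol at B3LYP-D3(BJ)/6-31G(d), 21.7 kcal/mol at M06-2X/6-31G(d), 26.4 kcal/mol at PBE0-D3(BJ)/def2-SVP and 19.5 kcal/mol at ωB97M-V/def2-TZVP. Let us take each of these against the level that supplied the geometries. Keeping the functional, going from B3LYP-D3(BJ)/def2-SVP to B3LYP-D3(BJ)/6-31G(d)//B3LYP-D3(BJ)/def2-SVP, in electronic energy in the gas phase, moves the barrier, counted from the reactant at its lowest located minimum, by 0.9 kcal/mol, which counts as about the same. With a change of functional and basis set, going from B3LYP-D3(BJ)/def2-SVP to M06-2X/6-31G(d)//B3LYP-D3(BJ)/def2-SVP, in electronic energy in the gas phase, raises the barrier, counted from the reactant at its lowest located minimum, by 1.5 kcal/mol. The third comparison is a change of functional alone: going from B3LYP-D3(BJ)/def2-SVP to PBE0-D3(BJ)/def2-SVP//B3LYP-D3(BJ)/def2-SVP, in electronic energy in the gas phase, raises the barrier, counted from the reactant at its lowest located minimum, by 6.2 kcal/mol.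

What about a surrounding medium? We have two solvents here, each in two continuum models. For the one solvent, going from the gas phase to a conductor-like polarizable continuum model of toluene at B3LYP-D3(BJ)/def2-SVP, in electronic energy, raises the barrier, counted from the reactant at its lowest located minimum, by 2.2 kcal/mol, and going from the gas phase to the SMD (solvation model based on density) continuum model of toluene at B3LYP-D3(BJ)/def2-SVP, in electronic energy, raises the barrier, counted from the reactant at its lowest located minimum, by 3.1 kcal/mol. For the other, going from the gas phase to a conductor-like polarizable continuum model of acetonitrile at B3LYP-D3(BJ)/def2-SVP, in electronic energy, raises the barrier, counted from the reactant at its lowest located minimum, by 4.1 kcal/mol, and going from the gas phase to the SMD (solvation model based on density) continuum model of acetonitrile at B3LYP-D3(BJ)/def2-SVP, in electronic energy, raises the barrier, counted from the reactant at its lowest located minimum, by 5.2 kcal/mol.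

Where, then, does the step lead? The path has a reaction energy of 10.6 kcal/mol in electronic energy between the minima at the two ends of the path at B3LYP-D3(BJ)/def2-SVP in the gas phase. It also has a reaction energy of 4.6 kcal/mol in electronic energy between the minima at the two ends of the path at ωB97M-V/def2-TZVP//B3LYP-D3(BJ)/def2-SVP in the gas phase.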